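The molecule `[CH2-:10]/[N+:5](C)=[CH:9]/c1ccc([N+](=O)[O-])cc1` has a methyl group on N5. A bare methylene carbon, C10, stands on one side of N5, with a formal negative charge. C9 stands on the other side, double-bonded to N5 and carrying a 4-nitrophenyl group. In `[CH2-:10]/[N+:5](C)=[CH:9]/[C:2](C)=[O:3]` the skeleton is unchanged, and C9 carries an acetyl group through its carbonyl carbon C2. The partner in both cases is `[CH:6]#[C:1]C(F)(F)F`, with the trifluoromethyl group on C1 and a hydrogen on C6.

Which bonds must form? For the 4-nitrophenyl member the reaction as drawn is `C/[N+:5]([CH2-:10])=[CH:9]\c1ccc([N+](=O)[O-])cc1.FC(F)(F)[C:1]#[CH:6]>>C[N:5]1[CH2:10][C:1](C(F)(F)F)=[CH:6][C@@H:9]1c1ccc([N+](=O)[O-])cc1`. C9-C6 and C10-C1 form in both members, and each product holds a five-membered ring. The group that is changed stands directly on C9, an atom that takes on a new bond.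

What should this change do? The forecaster reasoned that the trifluoromethyl group would make the alkyne electron-poor and that the other molecule would have to donate electrons to it. It expected the acetyl group on C9 to pull electron density directly out of the reacting system. The 4-nitrophenyl group should withdraw electrons through its ring, so the forecaster thought the effect at C9 would be weaker. The forecaster concluded that the 4-nitrophenyl member would have the lower barrier and that a definite gap would separate the two.

Unless the sentence names something else, read every energy as electronic energy at ωB97M-V/def2-TZVP on geometries from B3LYP-D3(BJ)/def2-SVP in the gas phase and every barrier as measured from the separated molecules. On the order of the two members, the blind forecast that the 4-nitrophenyl member would have the lower barrier holds: the barrier in electronic energy above the separated molecules at ωB97M-V/def2-TZVP//B3LYP-D3(BJ)/def2-SVP in the gas phase for the acetyl member, -1.6 kcal/mol, is higher than that for the 4-nitrophenyl member, -5.3 kcal/mol. The blind forecast of 2.0 kcal/mol for the gap by which the 4-nitrophenyl member would lie below the other, both barriers taken in electronic energy above the separated molecules at ωB97M-V/def2-TZVP//B3LYP-D3(BJ)/def2-SVP in the gas phase, came out 1.7 kcal/mol too small, which counts as a hit. In the calculation, with 4-nitrophenyl in place of acetyl on C9, the barrier in electronic energy above the separated molecules at ωB97M-V/def2-TZVP//B3LYP-D3(BJ)/def2-SVP in the gas phase of the 4-nitrophenyl member lies 3.7 kcal/mol below that of the acetyl member.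

What do the two transition states look like at the reacting atoms? The bond orders are of Wiberg's kind, in the IAO basis and the charges are IAO charges, at B3LYP-D3(BJ)/def2-SVP. The transition state is early in both members. The changed group stands on C9. The bond to ask about next is C9-C6. The acetyl member shows C9-C6 at 2.52 Å at the transition state of the acetyl member, and the 4-nitrophenyl member shows C9-C6 at 2.55 Å at the transition state of the 4-nitrophenyl member.

The other new bond, C10-C1, joins the methylene end to the carbon bearing the trifluoromethyl group. At that bond, C10-C1 at the transition state of the 4-nitrophenyl member, 2.47 Å, is longer than that bond at the transition state of the acetyl member, 2.41 Å.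

How do the two new bonds stand within each member? C10-C1 at the transition state of the acetyl member, 2.41 Å, is shorter than C9-C6, 2.52 Å, and C10-C1 and C9-C6 are about equally far along at the transition state of the acetyl member. C9-C6 at the transition state of the 4-nitrophenyl member, 2.55 Å, is longer than C10-C1, 2.47 Å, and C10-C1 and C9-C6 are about equally far along at the transition state of the 4-nitrophenyl member.

Where does the charge sit? At the carbon bearing the changed group, the charge on C9 at the transition state of the 4-nitrophenyl member, -0.13 e, is more positive than that at the transition state of the acetyl member, -0.19 e. At the methylene end, the charge on C10 at the transition state of the acetyl member, -0.22 e, is more positive than that at the transition state of the 4-nitrophenyl member, -0.25 e. On the alkyne side, the two members are about the same in the charge on C6 and the charge on C1, all at the transition state.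

Where does the step end? Both members end in the five-membered ring drawn above. The reaction energy in electronic energy between the separate, relaxed molecules of the two sides at ωB97M-V/def2-TZVP//B3LYP-D3(BJ)/def2-SVP in the gas phase for the 4-nitrophenyl member, -94.2 kcal/mol, is lower than that for the acetyl member, -82.7 kcal/mol.

Does the C10-C1 distance at the transition state go along with the barrier in this pair?

In this pair the lower barrier in electronic energy above the separated molecules at ωB97M-V/def2-TZVP//B3LYP-D3(BJ)/def2-SVP in the gas phase goes with the longer C10-C1 distance at the transition state.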